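Start with the alkyne, `c1ccc([C:6]#[CH:3])nc1`. C6 carries the pyridine ring, attached through the ring carbon next to nitrogen, and C3 is the terminal carbon with its own hydrogen. The partner is `C[S:7][OH:1]`: S7 carries a methyl group and O1, and O1 carries H1.

The two carbons of C3-C6 are different, so the sulfur partner can add across that bond in two ways. One way is drawn as `c1ccc([C:6]#[CH:3])nc1.C[S:7][OH:1]>>C[S@:7]([C:6](c1ccccn1)=[CH2:3])=[O:1]`. Here C6-S7 forms, C3-H1 forms and O1-H1 breaks. The product is `[CH2:3]=[C:6](c1ccccn1)[S@@:7](C)=[O:1]`, with sulfur and the ring on the same carbon and a methylene end at C3. The rival way is drawn as `c1ccc([C:6]#[CH:3])nc1.C[S:7][OH:1]>>C[S@@:7](/[CH:3]=[CH:6]/c1ccccn1)=[O:1]`. Here C3-S7 forms, C6-H1 forms and O1-H1 breaks, giving `C[S@:7](=[O:1])/[CH:3]=[CH:6]/c1ccccn1`, with sulfur and the ring on different carbons. On both paths two bonds form and one breaks, S7-O1 goes from single to double, and C3-C6 is drawn triple in the alkyne and double in each product.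

Open questions for these notes: where does each transition state sit, how far has each bond come, how high is each barrier, and what differs between the two transition states?

For the bond changes, bond orders are Wiberg bond orders in the IAO basis and charges are IAO charges, at B3LYP-D3(BJ)/def2-SVP. On position along the paths, the transition state is early in both paths.

Take the path with sulfur going to C6. The three forming and breaking bonds have made 29% of their change in bond order on average at the transition state of the sulfur at more substituted carbon path. Within that average, at the transition state of the sulfur at more substituted carbon path, C6-S7 is further along than C3-H1. The same goes for the bond to hydrogen on oxygen: C6-S7 is further along than O1-H1 at the transition state of the sulfur at more substituted carbon path. And for the two bonds to H1, O1-H1 and C3-H1 are about equally far along at the transition state of the sulfur at more substituted carbon path.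

Now the path with sulfur going to C3. The three forming and breaking bonds have made 37% of their change in bond order on average at the transition state of the sulfur at less substituted carbon path. Of the sulfur bond and the oxygen bond here, at the transition state of the sulfur at less substituted carbon path, C3-S7 is further along than O1-H1.

On to the barriers, both counted from one common pair of molecules. For the energies, what follows is electronic energy at ωB97M-V/def2-TZVP on geometries from B3LYP-D3(BJ)/def2-SVP in the gas phase, with each barrier counted from the separated molecules, wherever nothing else is named. Setting the two paths against each other, going from the sulfur at less substituted carbon path to the sulfur at more substituted carbon path lowers the barrier in electronic energy above the separated molecules at ωB97M-V/def2-TZVP//B3LYP-D3(BJ)/def2-SVP in the gas phase by 6.2 kcal/mol, from 13.5 kcal/mol to 7.3 kcal/mol. On those barriers, the sulfur at more substituted carbon path is favoured over the sulfur at less substituted carbon path, of the paths computed.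

What sets the two transition states apart? Start with how evenly the bonds move: the synchronicity at the transition state of the sulfur at less substituted carbon path, 0.85, is larger than that at the transition state of the sulfur at more substituted carbon path, 0.74.

Next, the charges on the two alkyne carbons. The calculation sets a charge of -0.35 e on C3 at the transition state of the sulfur at more substituted carbon path beside a charge of -0.06 e on C6. Across the fork stand a charge of -0.22 e on C3 at the transition state of the sulfur at less substituted carbon path and a charge of -0.18 e on C6.

And on sulfur? The charge on S7 at the transition state of the sulfur at more substituted carbon path, 0.63 e, is more negative than that at the transition state of the sulfur at less substituted carbon path, 0.66 e. For the atoms of the breaking oxygen bond, the two paths are about the same in the charge on O1 and the charge on H1, all at the transition state.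

What about the two products? The reaction energy in electronic energy between the separate, relaxed molecules of the two sides at ωB97M-V/def2-TZVP//B3LYP-D3(BJ)/def2-SVP in the gas phase on the sulfur at less substituted carbon path, -35.2 kcal/mol, and that on the sulfur at more substituted carbon path, -34.4 kcal/mol, are about the same.

Worth keeping beside the gap in barriers: the barrier in electronic energy above the separated molecules at B3LYP-D3(BJ)/def2-SVP in the gas phase on the sulfur at more substituted carbon path, 0.7 kcal/mol, is lower than that on the sulfur at less substituted carbon path, 8.0 kcal/mol.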